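How do this silyl azide and this bromoalkyne join up, and how high is the barrier of that step?

Let us start with the bonds in `C[Si](C)(C)[N:3]=[N+:4]=[N-:8].C[C:1]#[C:2]Br>>C[Si](C)(C)[n:3]1[n:4][n:8][c:1](C)[c:2]1Br`. Two bonds form, N3-C2 and N8-C1, and no bond breaks. Three others change their character as drawn: N3-N4 and N4-N8 are double bonds in the azide and become ring bonds in the product, and C2-C1, a triple bond in the alkyne, becomes a ring bond as well.

Now walk along the two structures. `C[Si](C)(C)[N:3]=[N+:4]=[N-:8]` holds a chain of three nitrogen atoms, N3, N4 and N8, with the trimethylsilyl group on N3, a formal positive charge on N4 and a formal negative charge on N8. `C[C:1]#[C:2]Br` is a short alkyne in which C1 carries the methyl group and C2 carries the bromine atom. The ends of the chain are N3 and N8, and the ends of the triple bond are C1 and C2, so each end of the chain can meet one carbon. The reaction as drawn pairs N3 with C2 and N8 with C1. N4 gains no new bond and stays between N3 and N8. In the product, `C[c:1]1[n:8][n:4][n:3]([Si](C)(C)C)[c:2]1Br`, the triazole ring therefore has the silyl-bearing nitrogen right next to the bromine-bearing carbon, and the methyl-bearing carbon right next to N8. The formal charges on N4 and N8 are gone from the product as drawn. At the saddle point, the reacting atoms N3, N4, N8, C1 and C2 form a ring of five atoms.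

No structure was relaxed in a solvent: each number there rests on single points at the gas-phase geometries and is set against the gas phase; energies are electronic, at B3LYP-D3(BJ)/def2-SVP, the barrier counted from the complex of the two partners; 0.5 kcal/mol or less counts as about the same.

The calculation gives this step a barrier of 23.8 kcal/mol in the gas phase.

In acetonitrile the conductor-like model raises the barrier by 0.9 kcal/mol and SMD raises it by 0.2 kcal/mol: the second counts as about the same as in the gas phase.

The trimethylsilyl group stays on N3 across the whole step.

In toluene the conductor-like model raises the barrier by 0.5 kcal/mol and SMD lowers it by 0.3 kcal/mol: both count as about the same as in the gas phase.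

C1 keeps its methyl group and C2 keeps its bromine atom.

Between the two solvents in the conductor-like model the barrier differs by 0.4 kcal/mol, which counts as about the same.

By charge is meant the IAO charge.

The labelled atoms are N3, N4 and N8 of the azide chain and C1 and C2 of the alkyne: N3-C2 and N8-C1 form at them, and N3-N4, N4-N8 and C2-C1 become ring bonds.

Signs aside, the labelled atoms bear 0.29 e less charge at the transition state than at the reactant end of the path.

Take 100 steps computed alike whose labelled atoms bear over 0.10 e less charge, signs aside, at the transition state: acetonitrile in the conductor-like model lowers the barrier in 31 of them, leaves it about the same in 36 and raises it in 33; this step is among the 33 with the higher barrier; in SMD acetonitrile leaves this step's barrier about the same.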